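Two bonds have to be made in `Clc1ccccc1[N:7]=[N+:4]=[N-:6].C[C:5](C)=[CH:8]CC#N>>C[C:5]1(C)[N:6]=[N:4][N:7](c2ccccc2Cl)[C@@H:8]1CC#N`: N7-C8 and N6-C5. Neither partner comes apart. C8-C5 drops to a single bond, and N7-N4 drops to a single bond.

Take the azide, `Clc1ccccc1[N:7]=[N+:4]=[N-:6]`. Its chain of three nitrogens runs N7, N4, N6, and N7 carries the chlorophenyl ring, with the chlorine on the ring carbon next to the one bonded to N7. Take the alkene, `C[C:5](C)=[CH:8]CC#N`. C5 bears two methyl groups, and C8 bears one hydrogen and a methylene that leads on to the cyano group.

As drawn, from left to right, this step is a 1,3-dipolar cycloaddition of an azide to an alkene.

The drawn product tells which end goes to which. N7, with its chlorophenyl ring, is bonded to C8, and N6 is bonded to C5, the carbon with the two methyl groups. The product holds a five-membered ring. Its double bond lies between N6 and N4, and C8 is drawn as a stereocentre. Both the cyano group and the chlorophenyl ring stand outside that ring.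

The drawing has told what it can. Heights and positions along the path belong to the calculation. For those, what follows is electronic energy at B3LYP-D3(BJ)/def2-SVP in the gas phase, with each barrier counted from the complex of the two partners, wherever nothing else is named. The bond orders are of Wiberg's kind, in the IAO basis.

Where on the path does the transition state lie? The transition state is reached at 44% of the stretch of the path in which the bonds change.

How far have the bond changes come at that saddle point? Judged by how far the bond changes have come at the transition state, 37% on average (under 40% early, over 60% late), the transition state is early; the per cent of the stretch says where it lies on the way, which is another measure.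

How high does the saddle point stand? The calculation gives a barrier of 22.4 kcal/mol at B3LYP-D3(BJ)/def2-SVP in the gas phase, in electronic energy, above the complex of the two partners. Beside it stands a barrier of 26.4 kcal/mol at ωB97M-V/def2-TZVP//B3LYP-D3(BJ)/def2-SVP in the gas phase, in electronic energy, above the complex of the two partners.

The path has a single stage.

The atoms to watch along it are N7 and C8 on one side of the new ring, N6 and C5 on the other. The point at 50% of the stretch of the path in which the bonds change has an electronic energy at B3LYP-D3(BJ)/def2-SVP in the gas phase of 22.0 kcal/mol above the complex of the two partners, with 2.10 Å for N7-C8 (bond order 0.39), 2.01 Å for N6-C5 (0.46).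

Then the same two pairs, N7 with C8 and N6 with C5, once again. The point at 97% of that stretch has an energy of -5.3 kcal/mol, with 1.62 Å for N7-C8 (bond order 0.88), 1.55 Å for N6-C5 (0.92).

The point at 97% of that stretch is not the path's end: its energy stands 10.4 kcal/mol above the minimum at the product end of the path. The step comes out with a -15.7 kcal/mol reaction energy at B3LYP-D3(BJ)/def2-SVP in the gas phase, in electronic energy, between the minima at the two ends of the path.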